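How can one saddle point have several barriers, and which number belongs to this step?

Start with the bonds that have to change in `O=[C:9]=[C:7](Cl)Cl.CC(C)[C:8]#[C:2]C>>CC(C)[C:8]1=[C:2](C)[C:7](Cl)(Cl)[C:9]1=O`. Two bonds have to form: C7-C2 and C9-C8. C7 is the ketene carbon that carries the two chlorines, and C9 is the carbonyl carbon joined to it. C2 is the alkyne carbon that carries the methyl group, and C8 is the alkyne carbon that carries the isopropyl group. None of the drawn bonds breaks outright. C7-C9 drops to a single bond, and C8-C2 goes from a triple bond in `CC#CC(C)C` to a double bond in the ring. The product, `CC1=C(C(C)C)C(=O)C1(Cl)Cl`, has a four-membered ring.

As drawn, from left to right, this step is a [2+2] cycloaddition of a ketene with an alkyne to a cyclobutenone.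

Two questions stand open. How high does the saddle point of this step lie above the two separated molecules? And how does that height move as we pass from one kind of energy to the next?

Let us fix our ground: the level is ωB97M-V/def2-TZVP//B3LYP-D3(BJ)/def2-SVP in the gas phase, the energies are given in electronic energy and a barrier is counted from the separated molecules, unless something else is named. Bare electronic energy is where we begin, and there the calculation places an 11.3 kcal/mol barrier at ωB97M-V/def2-TZVP//B3LYP-D3(BJ)/def2-SVP in the gas phase, in electronic energy, above the separated molecules on this step. Zero-point energy is the next kind, and with it the step has an 11.8 kcal/mol barrier at ωB97M-V/def2-TZVP//B3LYP-D3(BJ)/def2-SVP in the gas phase, in electronic energy with zero-point energy, above the separated molecules. Going from electronic energy to electronic energy with zero-point energy at B3LYP-D3(BJ)/def2-SVP in the gas phase moves the barrier, counted from the separated molecules, by 0.5 kcal/mol: the two values count as about the same.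

The enthalpy of activation is the difference in enthalpy between the transition state and the starting molecules, which counts the electronic energy, the zero-point energy, the thermal energy and the pressure-volume term. For this step the enthalpy entry is an 11.3 kcal/mol barrier at ωB97M-V/def2-TZVP//B3LYP-D3(BJ)/def2-SVP in the gas phase, in enthalpy, above the separated molecules. Going from electronic energy to enthalpy at B3LYP-D3(BJ)/def2-SVP in the gas phase moves the barrier, counted from the separated molecules, by 0.0 kcal/mol: the two values count as about the same.

The saddle point stays the same throughout; only the way of counting changes. Free energy comes next, and the calculation arrives at a 24.9 kcal/mol barrier at ωB97M-V/def2-TZVP//B3LYP-D3(BJ)/def2-SVP in the gas phase, in free energy (harmonic, 1 atm), above the separated molecules. Going from electronic energy to free energy (harmonic, 1 atm) at B3LYP-D3(BJ)/def2-SVP in the gas phase raises the barrier, counted from the separated molecules, by 13.6 kcal/mol.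

Two choices remain inside free energy: how the low modes are treated, and which standard state applies. Treating the low modes after Grimme brings a 25.5 kcal/mol barrier at ωB97M-V/def2-TZVP//B3LYP-D3(BJ)/def2-SVP in the gas phase, in free energy (low modes after Grimme, 1 atm), above the separated molecules. Taking the molar standard state with harmonic modes, the step has a 23.0 kcal/mol barrier at ωB97M-V/def2-TZVP//B3LYP-D3(BJ)/def2-SVP in the gas phase, in free energy (harmonic, 1 M), above the separated molecules. With the low modes after Grimme on that same state, it has a 23.6 kcal/mol barrier at ωB97M-V/def2-TZVP//B3LYP-D3(BJ)/def2-SVP in the gas phase, in free energy (low modes after Grimme, 1 M), above the separated molecules.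

Now to where the step leads. The step has a -53.8 kcal/mol reaction energy at ωB97M-V/def2-TZVP//B3LYP-D3(BJ)/def2-SVP in the gas phase, in electronic energy, between the minima at the two ends of the path. It also has a -53.5 kcal/mol reaction energy at B3LYP-D3(BJ)/def2-SVP in the gas phase, in electronic energy, between the minima at the two ends of the path.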